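`Fc1ccc([C:4]#[N+:8][O-:7])cc1.CCO[C:3]#[CH:1]>>CCO[c:3]1[o:7][n:8][c:4](-c2ccc(F)cc2)[cH:1]1`

`Fc1ccc([C:4]#[N+:8][O-:7])cc1.C[C:3]#[CH:1]>>C[c:3]1[o:7][n:8][c:4](-c2ccc(F)cc2)[cH:1]1`

The two reactions shown share their class: either one, taken from left to right as drawn, is a 1,3-dipolar cycloaddition of a nitrile oxide to an alkyne.

One group is swapped: the ethoxy member has an ethoxy group on C3 of the alkyne, and the methyl member has a methyl group on that same carbon. The left-hand side of each reaction holds two molecules. One of them is common to both members, `[O-:7][N+:8]#[C:4]c1ccc(F)cc1`: a para-fluorophenyl ring on C4, C4 triple-bonded to N8, N8 carrying the positive charge, and O7 on N8 carrying the negative one. The other is the terminal alkyne, with C1 triple-bonded to C3 and a hydrogen on C1. The right-hand side of each is one neutral molecule with a five-membered ring, running O7, N8, C4, C1, C3 and back to O7.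

Two bonds are new: C4-C1 forms and O7-C3 forms. No atom leaves, but both triple bonds are gone: C4 and N8 are now ring neighbours, and so are C1 and C3. The charges on N8 and O7 are gone as well.

Note for later: the swapped group sits directly on C3, an atom whose bonds change, on both sides of the arrow. The ethoxy group is attached through its oxygen, the methyl group through its carbon. On the left C3 is the inner alkyne carbon; on the right it is the ring carbon bonded to O7 and C1.

Lower means more negative or less positive, and a lower member is named only where the two differ by more than 1.0 kcal/mol; both reaction energies are defined alike: the difference between the separate, relaxed molecules of the two sides, with the left-hand side subtracted; the level B3LYP-D3(BJ)/def2-SVP and electronic energy are common to the four reaction energies; in the solvent model no structure is relaxed again: reactants and products stand as optimised in the gas phase.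

In the gas phase the ethoxy member shows a reaction energy of -90.4 kcal/mol, the methyl member one of -82.0 kcal/mol; the ethoxy member's reaction energy is the lower of the two, by 8.4 kcal/mol.

For the reaction energy in a conductor-like polarizable continuum model of acetonitrile the calculation returns -88.0 kcal/mol for the ethoxy member and -80.4 kcal/mol for the methyl member; the two differ by 7.6 kcal/mol, with the ethoxy member the lower.

The methyl member's reaction energy less the ethoxy member's equals the energy of an exchange on paper, in which the methyl member's reaction runs forwards and the ethoxy member's backwards.

The step from the gas phase to the conductor-like model of acetonitrile changes the reaction energy of the ethoxy member by +2.4 kcal/mol and that of the methyl member by +1.6 kcal/mol; the difference between the two changes by 0.8 kcal/mol, from +8.4 kcal/mol to +7.6 kcal/mol.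

Within the class (101 counted pairs from 82 reactions), a reaction energy shifts by 2.1 kcal/mol in the median, a difference by 0.4 kcal/mol (sizes only); eight in ten differences change by 0.9 kcal/mol at most; for the 61 pairs that can be ranked in the gas phase, the ranking in the conductor-like model of acetonitrile is the same in 55, reversed in none and too close to call in 6; that count includes this pair.

In the case of one more pair from this class, take the difference as it stands in the gas phase and use that value in the conductor-like model of acetonitrile: eight pairs out of ten stay within 0.9 kcal/mol; in 55 of the 61 ranked pairs the lower member stays the same; single reaction energies are shifted at least twice as much, 2.1 kcal/mol against 0.4 kcal/mol in the median; whether the continuum model is right in itself, these counts do not say.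

This pair: a change of 0.8 kcal/mol in the difference, within the 0.9 kcal/mol that covers eight pairs in ten; the ethoxy member stays the lower member, in the gas phase and in the conductor-like model of acetonitrile.

How often such an estimate holds was counted on some computed cases of the class; for further cases it may hold less often.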